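`[Pd+:5]([c:1]1cnc(o1)C([C@@H]1Cc2ccc(OCc3ccccc3)cc2CC1)=O)(<-[P:6](C(C)(C)C)(C(C)(C)C)C(C)(C)C)<-[OH:4][B-:2](O)(O)[c:3]1ccc(F)cc1`

Both aryl groups are there in the drawing: the oxazole ring is bonded to palladium through C1, and the para-fluorophenyl ring is bonded to boron through C3. You asked which of them travels, and this is the step: `[Pd+:5]([c:1]1cnc(o1)C([C@@H]1Cc2ccc(OCc3ccccc3)cc2CC1)=O)(<-[P:6](C(C)(C)C)(C(C)(C)C)C(C)(C)C)<-[OH:4][B-:2](O)(O)[c:3]1ccc(F)cc1>>[Pd:5](<-[P:6](C(C)(C)C)(C(C)(C)C)C(C)(C)C)([c:1]1oc(nc1)C([C@@H]1Cc2c(CC1)cc(OCc1ccccc1)cc2)=O)(<-[OH:4][B:2](O)O)[c:3]1ccc(cc1)F`

What happens here is the transmetalation of an aryl boronate to palladium. The traveller is the fluorophenyl ring, while the oxazole ring stays on palladium, carrying at its far carbon a ketone that leads to a tetralin with a benzyloxy group. The neural network potential OrbMol v2 supplied both geometries and energies. Now read the metal. Pd5 carries tri-tert-butylphosphine through P6. Its remaining contact is O4, a hydroxyl oxygen of the boronate, drawn with an arrow to Pd5 and bonded to B2 in both structures. That oxygen links the metal to boron, and boric acid stays attached through it in the end structure. The bond Pd5-C3 is completed, and C3-B2 is lost.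

The drawing leaves several matters open. Where does C3 stand before any bond to the metal is drawn? C3 already touches Pd5 at the start, though the drawing shows no bond between the two. Pd5-C3 is 2.14 Å at the saddle point, against 2.36 Å at the start and 2.02 Å at the end. How far along is the departure from boron when the path crosses its summit? C3-B2 is 1.65 Å at the start and 1.98 Å at the transition state. Do the bystander contacts on the metal take part? At the transition state Pd5-C1 reads 1.96 Å; it is 1.95 Å at the start and 1.96 Å at the end. At the start Pd5-O4 is 2.12 Å, at the saddle point 2.17 Å. What arrangement does palladium adopt as the ring arrives? Around Pd5, C3 faces P6 and O4 faces C1 at the saddle point. The angle C1-Pd5-C3 is 98° at the start, 86° in the transition structure and 81° at the end. The angle P6-Pd5-C3 passes from 178° at the transition state to 177° at the end. And what becomes of boron once the ring has left? At the transition state the total of the angles between the oxygens at B2 comes to 343°; it is 329° at the start and 360° at the end.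

What does the passage cost? The measure is gas-phase electronic energy, from the first minimum. The path crosses a saddle point 10.5 kcal/mol above the start. A single starting conformer lies behind the barrier. The second minimum sits 3.5 kcal/mol below the first. That leaves 14.0 kcal/mol for the reverse step. The potential imitates ωB97M-V/def2-TZVPD. All these figures belong to this one passage, which ends with both aryl groups on Pd5. The remaining steps of the cycle were not computed.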